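`Fc1ccc([C:6]2=[C:4](F)[C:8](=[O:1])[C:3](=[O:7])[O:5]2)cc1>>[O+:7]#[C-:3].Fc1ccc([C:6](=[O:5])[C:4](F)=[C:8]=[O:1])cc1`

`F[C:4]1=[C:6](c2ccccc2Cl)[O:5][C:3](=[O:7])[C:8]1=[O:1]>>[O+:7]#[C-:3].F[C:4]([C:6](c1ccccc1Cl)=[O:5])=[C:8]=[O:1]`

Read from left to right, both reactions drawn here are of one class: each is a loss of carbon monoxide from a furan-2,3-dione to an alpha-oxoketene.

The 4-fluorophenyl member and the 2-chlorophenyl member share one reacting framework, a five-membered ring with one oxygen atom and two adjacent carbonyl groups. In both, the ring runs from O5 through C3, C8, C4 and C6 and back to O5. C3 carries O7, C8 carries O1, and C4 bears a fluorine atom and is joined to C6 by the ring's carbon-carbon double bond. The same two bonds break in each reaction, O5-C3 and C3-C8, and no new bond joins atoms that were apart. C3 leaves the ring with O7, and C3-O7 rises to a triple bond. In the open chain that remains, O5-C6 rises to a double bond, C4-C6 drops to a single bond, and C8-C4 rises to a double bond.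

The one change lies in the aryl group on C6. The 4-fluorophenyl member carries there a benzene ring with a fluorine atom at the position opposite the point of attachment; the 2-chlorophenyl member carries a benzene ring with a chlorine atom on the carbon beside the point of attachment. C6 is an end of neither breaking bond. It is bonded directly to O5, an end of O5-C3, so the aryl group stands on the neighbour of an atom that loses a bond.

The products of each reaction are carbon monoxide, `[C-]#[O+]`, and an open-chain alpha-oxoketene: `[O:1]=[C:8]=[C:4](F)[C:6](=[O:5])c1ccc(F)cc1` for the 4-fluorophenyl member and `[O:1]=[C:8]=[C:4](F)[C:6](=[O:5])c1ccccc1Cl` for the 2-chlorophenyl member. In each, C6 is a ketone carbon holding the aryl group and O5, and C4 bears its fluorine atom between C6 and the ketene carbon C8.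

The geometries come from B3LYP-D3(BJ)/def2-SVP for both levels; a gap is called only where it is larger than 1.0 kcal/mol; a barrier means, for both members, the height above the reactant at its lowest located minimum; every barrier below is an electronic energy in the gas phase.

The barriers at B3LYP-D3(BJ)/def2-SVP are 35.9 kcal/mol for the 4-fluorophenyl member and 34.3 kcal/mol for the 2-chlorophenyl member: the 2-chlorophenyl member has the lower barrier, by 1.6 kcal/mol.

At ωB97M-V/def2-TZVP one finds a barrier of 33.2 kcal/mol for the 4-fluorophenyl member and of 32.1 kcal/mol for the 2-chlorophenyl member; between the two lies a gap of 1.1 kcal/mol, the 2-chlorophenyl member being the lower.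

The barriers move by -2.7 kcal/mol for the 4-fluorophenyl member and by -2.2 kcal/mol for the 2-chlorophenyl member between B3LYP-D3(BJ)/def2-SVP and ωB97M-V/def2-TZVP; taken as the 2-chlorophenyl member's barrier less the 4-fluorophenyl member's, the gap is -1.6 kcal/mol at B3LYP-D3(BJ)/def2-SVP and -1.1 kcal/mol at ωB97M-V/def2-TZVP, a move of 0.5 kcal/mol.

With 365 pairs of 258 reactions of this class counted, a gap moves by 0.5 kcal/mol in the median where a barrier moves by 0.7 kcal/mol (sizes alone), and by 1.8 kcal/mol or less in eight pairs of ten; the order that is called at B3LYP-D3(BJ)/def2-SVP, in 208 pairs, stands at ωB97M-V/def2-TZVP in 181, is turned round in 2 and is too close to call in 25; the count takes in this pair too.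

With a further pair of the class in view, what the gap is at B3LYP-D3(BJ)/def2-SVP serves as the estimate at ωB97M-V/def2-TZVP, and eight of ten stay within 1.8 kcal/mol of that; a single barrier moves further, though by less than twice as much: 0.7 kcal/mol in the median against 0.5 kcal/mol; none of these numbers says how accurate either level is.

This pair's own move of the gap, 0.5 kcal/mol, lies within the 1.8 kcal/mol that covers eight cases of ten; and the order stands: the lower barrier is the 2-chlorophenyl member's at B3LYP-D3(BJ)/def2-SVP and at ωB97M-V/def2-TZVP.

How often such an estimate holds was counted on some computed cases of the class; for further cases it may hold less often.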